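`CC(=O)[CH:9]=[N+:2]=[N-:8].COC[C:6]#[N:4]>>COC[C:6]1=[N:4][N:8]=[N:2][C@@H:9]1C(C)=O`

`CC(=O)[CH:9]=[N+:2]=[N-:8].c1coc([C:6]#[N:4])n1>>CC(=O)[C@@H:9]1[N:2]=[N:8][N:4]=[C:6]1c1ncco1`

Each of the two reactions drawn here, read from left to right, is a 1,3-dipolar cycloaddition of a diazo compound to a cyano group.

One change between the two drawings: the group on C6. In the methoxymethyl member, C6 carries a methylene that bears a methoxy oxygen; in the oxazol-2-yl member, C6 carries the ring carbon between the oxygen and the nitrogen of a five-membered oxazole ring. Either way the group sits right on a reacting atom: C6 gains a bond in both members. Everything else is shared. The diazo compound is the same molecule in both: C9 has one hydrogen and an acetyl group and is double-bonded to N2, and N2 carries the positive charge and is double-bonded to the terminal N8, which carries the negative charge. In the other partner, the cyano group is C6 triple-bonded to N4. Two bonds form, C9-C6 and N8-N4, and no bond breaks. C9-N2 drops to a single bond, and C6-N4 goes from triple to double. Each product is a five-membered ring of C9, C6, N4, N8 and N2, drawn with double bonds at C6-N4 and N2-N8. C9 keeps its hydrogen and acetyl group, and C6 keeps its group from the cyano partner.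

A barrier means, for both members, the height above the separated molecules; a gap is called only where it is larger than 1.0 kcal/mol; each structure is the one optimised at B3LYP-D3(BJ)/def2-SVP, whatever the level of its energy; the numbers compared are electronic energies in the gas phase.

The methoxymethyl member's barrier stands at 26.0 kcal/mol and the oxazol-2-yl member's at 23.0 kcal/mol at M06-2X/def2-TZVP: the two lie 3.0 kcal/mol apart, and the oxazol-2-yl member has the lower barrier.

At ωB97M-V/def2-TZVP one finds a barrier of 23.4 kcal/mol for the methoxymethyl member and of 20.5 kcal/mol for the oxazol-2-yl member; the oxazol-2-yl member's is the lower by 2.9 kcal/mol.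

With the change of level the methoxymethyl member's barrier moves by -2.6 kcal/mol and the oxazol-2-yl member's by -2.5 kcal/mol; taken as the oxazol-2-yl member's barrier less the methoxymethyl member's, the gap is -3.0 kcal/mol at M06-2X/def2-TZVP and -2.9 kcal/mol at ωB97M-V/def2-TZVP, a move of 0.1 kcal/mol.

Among 47 counted pairs that 39 reactions of the class form, a single barrier moves by a median of 1.3 kcal/mol, the gap of a pair by a median of 0.4 kcal/mol, signs left aside; eight of ten gaps stay within 1.2 kcal/mol; counted over the 37 pairs whose gap is called at M06-2X/def2-TZVP: the same order at ωB97M-V/def2-TZVP in 35, the other order in none, too close to call in 2; this pair is among those counted.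

When a further pair of the class is taken up, carry the gap over from M06-2X/def2-TZVP to ωB97M-V/def2-TZVP unchanged and allow 1.2 kcal/mol, which covers eight cases of ten; the barriers themselves move at least twice as far: 1.3 kcal/mol in the median against 0.4 kcal/mol; the 1.2 kcal/mol comes from the spread of the gaps' moves and says nothing of the error of either level.

This pair's own move of the gap, 0.1 kcal/mol, lies within the 1.2 kcal/mol that covers eight cases of ten; the oxazol-2-yl member has the lower barrier at M06-2X/def2-TZVP and at ωB97M-V/def2-TZVP alike: the order holds.

How often such an estimate holds was counted on some computed cases of the class; for further cases it may hold less often.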